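Put yourself where the forecaster stood. It could see the structures, the bonds that change, the level, the medium and what was being asked. It saw no number of the calculation. So what lay in front of it? This: `CC(=O)O[C:6]([CH:3]=[CH2:1])=[CH2:9].N#C[C:7](C#N)=[CH2:8]>>CC(=O)O[C:6]1=[CH:3][CH2:1][CH2:8][C:7](C#N)(C#N)[CH2:9]1`.

The step drawn here, read from left to right, is a Diels-Alder reaction.

Partner A is `[CH2:1]=[CH:3][C:6](=[CH2:9])OC(C)=O`, which bears C1, C3, C6 and C9, and partner B is `[CH2:8]=[C:7](C#N)C#N`, which bears C7 and C8. Read the drawing with me. Two bonds form, C1-C8 and C9-C7, and a six-membered ring closes. C3-C6 rises to a double bond in the product, while C1-C3, C6-C9 and C8-C7 drop to single bonds. The ester group hangs on C6 through its oxygen, and C7 carries two cyano groups.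

What would you reason from that alone? The forecaster reasoned that the oxygen on C6 would push electron density toward C1 and C9, but it was mistaken about C1, since resonance from that oxygen reaches only the C9 end of the diene. The forecaster reasoned that the two cyano groups on C7 would pull density strongly from C8. From this polarized pairing it expected C1-C8 to be short at the transition state and C9-C7 to remain long. The forecaster thought that negative charge on C7 could spread into the cyano groups and that C9-C7 would need no early closing. The same supposed match should ease the barrier, and the forecaster guessed a figure for it. With C9-C7 so long and partner A mildly distorted, the transition state should be early.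

Now turn to the calculation. The saddle point it locates has a single imaginary frequency of 493i cm-1. What do you see at the first of the two new bonds? The optimised structure has C1-C8 at 2.00 Å at the transition state. The forecast of 2.05 Å for C1-C8 is 0.05 Å longer than the calculated value and counts as a hit. Now take the other forming bond, where the computed structure has C9-C7 at 2.63 Å. The forecast of 2.80 Å for C9-C7 is 0.17 Å longer than the calculated value. For scale, the closed ring has C1-C8 at 1.54 Å at the product end of the path and C9-C7 at 1.57 Å.

How high is the climb? For what comes next, the level is ωB97M-V/def2-TZVP//B3LYP-D3(BJ)/def2-SVP in the gas phase, the energies are given in electronic energy and a barrier is counted from the separated molecules, unless something else is named. Start with the price of reshaping each molecule: you pay 19.7 kcal/mol of electronic energy to distort partner A into its transition-state shape at B3LYP-D3(BJ)/def2-SVP in the gas phase. Partner B asks for 11.1 kcal/mol of electronic energy to distort partner B into its transition-state shape at B3LYP-D3(BJ)/def2-SVP in the gas phase. Set against these stands an electronic interaction energy of -25.3 kcal/mol between the two distorted partners at the transition state at B3LYP-D3(BJ)/def2-SVP in the gas phase. Next comes a barrier that comes to 5.4 kcal/mol above the separated molecules, in electronic energy at B3LYP-D3(BJ)/def2-SVP in the gas phase. The figure to carry with you is a barrier that comes to 12.0 kcal/mol above the separated molecules, in electronic energy at ωB97M-V/def2-TZVP//B3LYP-D3(BJ)/def2-SVP in the gas phase. The blind forecast of 11.0 kcal/mol for the barrier in electronic energy above the separated molecules at ωB97M-V/def2-TZVP//B3LYP-D3(BJ)/def2-SVP in the gas phase lies 1.0 kcal/mol under the calculated value and counts as a hit.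

And where does the path end? Once the ring has closed, the calculation arrives at a reaction energy of -49.5 kcal/mol between the separate, relaxed molecules of the two sides, in electronic energy at ωB97M-V/def2-TZVP//B3LYP-D3(BJ)/def2-SVP in the gas phase.

That leaves the look of the transition state. By bond order is meant the Wiberg bond order in the IAO basis, by charge the IAO charge, at B3LYP-D3(BJ)/def2-SVP. What has moved between the molecules at the saddle point? Partner A has given up 0.23 e of charge at the transition state, and partner B has taken up 0.23 e of charge at the transition state. Now look at the bonds themselves. The two new ones show C1-C8 with a bond order of 0.51 at the transition state and C9-C7 with a bond order of 0.18. Inside partner A you find C3-C6 with a bond order of 1.28, C1-C3 with a bond order of 1.42 and C6-C9 with a bond order of 1.58. Partner B shows C8-C7 with a bond order of 1.34. How far along is each new bond? C1-C8 stands at 50% of its change in bond order, and C9-C7 stands at 19% of its change in bond order. On average the two forming bonds stand at 35% of their change in bond order. The blind forecast that the transition state would be early holds: this is an early transition state.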